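Student: In `[CH2:5]=[O+:4][O-:8].CC(=O)[C:7](C)=[CH2:1]>>CC(=O)[C@@:7]1(C)[CH2:5][O:4][O:8][CH2:1]1`, which bonds have to be made and which broken?

Tutor: The bonds to make are C5-C7 and O8-C1, while C5-O4 drops to a single bond and C7-C1 drops to a single bond. As drawn, from left to right, this step is a 1,3-dipolar cycloaddition of a carbonyl oxide to an alkene. On the left stands `[CH2:5]=[O+:4][O-:8]`, the carbonyl oxide, a chain of three heavy atoms: C5 is a methylene end, O4 is the middle atom with a formal positive charge, and O8 is the terminal oxygen with a formal negative charge. Its partner `[CH2:1]=[C:7](C)C(C)=O` is the alkene, in which C1 is a methylene end and C7 carries a methyl group and an acetyl group. The product `CC(=O)[C:7]1(C)[CH2:5][O:4][O:8][CH2:1]1` is one neutral molecule, a five-membered ring of C7, C5, O4, O8 and C1 with its two oxygens adjacent. The formal charges on O4 and O8 are gone. C7 is now a ring carbon with four substituents, but its two ring branches differ only in their labels, so the product is achiral despite the stereo mark in the reaction drawing. The level is B3LYP-D3(BJ)/def2-SVP in the gas phase, for geometries and harmonic frequencies too; for both reaction energies the reactant side's energy is taken off the product side's: a difference between the separate, relaxed molecules of the two sides; the class is one in which two molecules become one. The correction of this step is +5.2 kcal/mol: its reaction energy is -62.8 kcal/mol in electronic energy and -57.6 kcal/mol with zero-point energy. Zero-point energy is what vibrations hold even at absolute zero; where two molecules join, part of their translation and rotation turns into new vibrations, which add to the product side's zero-point energy. Across all classes, over 22,029 computed steps in which two molecules become one (none larger than 28 non-hydrogen atoms), the corrections have their median at +4.5 kcal/mol; +3.4 kcal/mol to +5.6 kcal/mol holds four in five; where no class is known, add 4.5 kcal/mol to the electronic reaction energy and keep a margin of 1.1 kcal/mol. That margin comes from the classes counted, most of them cycloadditions, and holds less often outside them. Within the class, over 241 counted steps, the correction has its median at +5.1 kcal/mol; +4.5 kcal/mol to +5.5 kcal/mol holds four of five; this step's own correction lies inside that range. On a further step of the class the estimate of the reaction energy with zero-point energy is its electronic reaction energy plus 5.1 kcal/mol, give or take 0.6 kcal/mol, as far as that range reaches from the median; a margin here is on the correction alone, not on the reaction energy's own accuracy. For this step the coarser estimate is -58.3 kcal/mol, the computed value -57.6 kcal/mol: 0.7 kcal/mol away, inside the coarser rule's margin of 1.1 kcal/mol. The class's rule on this step: -62.8 kcal/mol plus 5.1 kcal/mol gives -57.7 kcal/mol, 0.1 kcal/mol from the computed -57.6 kcal/mol, inside the class's margin of 0.6 kcal/mol; on this step the class's rule is the closer of the two.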